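The bonds to be made and broken in `C[Si](C)(C)C[N+:3](=[CH2:7])[CH-:1]/[CH:5]=[CH:4]/C>>C[Si](C)(C)C[N:3]1[CH2:7][C@@H:4](C)[CH:5]=[CH:1]1` are read off the two sides: C7-C4 is the new bond, N3-C7 drops to a single bond, C5-C4 drops to a single bond, and C1-C5 rises to a double bond.

As drawn, from left to right, this step is a 1,5-electrocyclisation of a C-vinyl azomethine ylide.

No drawn bond breaks outright. The reactant is an open chain of five labelled atoms, C7, N3, C1, C5 and C4, with a methylene end at C7 and a methyl group on C4. N3 carries the formal positive charge and a trimethylsilylmethyl group, while C1 carries the formal negative charge and one hydrogen. The double bond between C5 and C4 is drawn trans, with C1 and the methyl group on opposite sides. The product has no formal charges and holds a five-membered ring. Its ring runs from N3 through C7, C4, C5 and C1 back to N3. In this ring C7 is a methylene group between N3 and C4. C4 carries the methyl group and one hydrogen, and it is a stereocentre, drawn with a single configuration. N3 has three single bonds in the product, one of them to the alkene carbon C1.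

The two levels differ in how the energy is computed, not in the structures: the geometries are those of B3LYP-D3(BJ)/def2-SVP; all energies are electronic energies in the gas phase; a reaction energy is the difference between the reactant and the product, each at its lowest located minimum. At B3LYP-D3(BJ)/def2-SVP this step's reaction energy is -32.5 kcal/mol; at B3LYP-D3(BJ)/def2-TZVP it is -30.3 kcal/mol, a shift of +2.2 kcal/mol. For this class (169 counted steps), the median shift is +2.8 kcal/mol and eight of ten fall between +2.3 kcal/mol and +3.8 kcal/mol; this step, one of those counted, lies under that span. Given a further step of the class, the reaction energy at B3LYP-D3(BJ)/def2-TZVP is estimated as the one at B3LYP-D3(BJ)/def2-SVP plus 2.8 kcal/mol, usually to within 1.0 kcal/mol, as far as that span reaches from the median; such a margin covers the move from one level to the other and says nothing of the error left at the second. Worked on this step, -32.5 kcal/mol plus 2.8 kcal/mol makes -29.7 kcal/mol; the calculation at B3LYP-D3(BJ)/def2-TZVP has -30.3 kcal/mol; the difference, 0.6 kcal/mol, is inside the margin; if the 2.8 kcal/mol is left out, the gap comes to 2.2 kcal/mol; a step beyond the span's end nearer the median can still lie inside the margin, which is the span's longer side.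

How often such an estimate holds was counted on some computed cases of the class; for further cases it may hold less often.

B3LYP-D3(BJ)/def2-TZVP puts this step's reaction energy too high: on the same geometries ωB97M-V/def2-TZVP gives -40.6 kcal/mol.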